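The question: which bonds change when this triazine meets this alkyne, and how far is the barrier of the step corrected?

The triazine `FC(F)(F)O[c:8]1nc[cH:3][n:7][n:5]1` is a six-membered ring with three nitrogen atoms and one substituent, a trifluoromethoxy group. That group stands on C8, whose ring neighbours are N5 and the third ring nitrogen. C3, opposite C8 in the ring, carries hydrogen, and its ring neighbours are N7 and an unlabelled ring carbon. N5 and N7 are bonded to each other. The alkyne `Clc1ccc(C[C:9]#[CH:6])cc1` is terminal: C6 carries hydrogen, and C9 carries a methylene group linked to a benzene ring with chlorine para to it.

As drawn: `FC(F)(F)O[c:8]1nc[cH:3][n:7][n:5]1.Clc1ccc(C[C:9]#[CH:6])cc1>>FC(F)(F)O[c:8]1nc[cH:3][c:9](Cc2ccc(Cl)cc2)[cH:6]1.[N:7]#[N:5]`.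

The step drawn here, read from left to right, is a Diels-Alder reaction of a triazine or pyridazine with an alkyne in which dinitrogen leaves in the same kinetic step.

From the saddle point the path followed at this level leads down to the aromatic ring and dinitrogen; at the bicyclic adduct's geometry, far below the saddle point, it crosses a nearly flat shelf, falling only a little, without stopping at a minimum: on this path cycloaddition and loss of dinitrogen are one step.

C8-C6 forms at the hydrogen-bearing end of the alkyne, and C3-C9 forms at the end with the methylene group. C8-N5 breaks and N7-C3 breaks. These two bonds tie N5 and N7 to the ring, and their loss frees the pair as dinitrogen, with a triple bond between N5 and N7. The C6-C9 triple bond of the alkyne becomes a bond of the new ring. That ring, in `FC(F)(F)O[c:8]1[cH:6][c:9](Cc2ccc(Cl)cc2)[cH:3]cn1`, is a pyridine whose one nitrogen is the third ring nitrogen of the triazine: C8 bears the trifluoromethoxy group, C6 and C3 each bear hydrogen, and C9 bears the para-chlorobenzyl group.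

The two barriers told here count from the separated molecules; in this class two molecules meet at the saddle point; all at B3LYP-D3(BJ)/def2-SVP in the gas phase, the geometries and harmonic frequencies too.

A barrier with zero-point energy is the electronic barrier plus the change in the energy that vibrations retain at absolute zero.

A barrier of 18.5 kcal/mol with zero-point energy stands beside this step's electronic barrier of 17.7 kcal/mol: the correction is +0.8 kcal/mol.

Over 296 counted steps of the class: a median correction of +0.8 kcal/mol, +0.5 kcal/mol to +1.1 kcal/mol for four in five; this step's correction lies inside that range.

Add 0.8 kcal/mol to a further step's electronic barrier to estimate its barrier with zero-point energy; of the class's counted steps at least four in five lay within the margin, 0.3 kcal/mol.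

Here: 17.7 kcal/mol plus 0.8 kcal/mol makes 18.5 kcal/mol, against 18.5 kcal/mol computed: 0.0 kcal/mol apart, inside the margin.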